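My step is this one: `[Pd+:6]<-1([CH2:3][CH2:4]c2cccc3[C@H]4N(c5ccccc5Cc23)O[C@@H](C4)CN(C)C)<-[N:2](/c2c(cccc2C)C)=C(\C(=[N:1]1\c1c(C)cccc1C)C)C>>[PdH+:6]<-1<-2(<-[CH2:3]=[CH:4]1c1cccc3c1Cc1ccccc1N1[C@H]3C[C@@H](CN(C)C)O1)<-[N:2](/c1c(C)cccc1C)=C(C)\C(C)=[N:1]2\c1c(cccc1C)C` I walk in from the far end. A dimethylamino group hangs on a methylene, and that methylene sits on a ring holding an oxygen bonded to a nitrogen. That nitrogen also belongs to a seven-membered ring fused to two benzene rings. One benzene ring carries C4, C4 carries C3 and H4, and C3 sits on Pd6. I have reached the metal.

The drawing shows a beta-hydride elimination at cationic palladium. By the drawing, Pd6-H4 forms, and C4-H4 breaks; C4 joins Pd6 as part of the bound alkene. The ligands on Pd6 at the start include a diaryl diimine. Each nitrogen there carries a dimethylphenyl ring. The drawing leaves it out, but at the start H4 and C4 are already held by Pd6, an agostic contact. At the start C3 stands across Pd6 from N2, at the end the former H4 from N1; rearranged forms were not computed. The whole bears one positive charge in all, with no counterion. Both energies and geometries rest on a neural network potential, OrbMol v2.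

The forecast came blind: the forecaster saw the structures, the kind of step and a remark on the starting form, and no number. It reasoned that the agostic C4-H4 bond already leaned into the vacant site on Pd6, stretched and partly paid for, leaving only a short slide of H4 onto the metal while C3 and C4 tightened towards a side-on alkene. An electrophilic cationic metal and an accepting diimine held those electrons strongly, which pointed to a small barrier. The dimethylphenyl rings above and below the square plane crowded the space over the metal but left the in-plane path of H4 largely free, and the forecaster judged that neither nitrogen would penalise the developing hydride. The aryl group on C4 pulled both ways, helping through conjugation with the new alkene but resisting the necessary twist within its fused frame, and the forecaster took these as almost cancelling, perhaps with a small net cost. The distant amine and its ring were set aside, provided the amine stayed off the metal. The saddle point was placed late in metal-hydrogen terms, with Pd6-H4 almost a full hydride bond and C4-H4 well stretched.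

OrbMol v2 was fitted to ωB97M-V/def2-TZVPD; a small network taught at this level on similar steps corrected its electronic energies. I go through the energies first. Gas-phase electronic energy is meant, measured from the starting minimum, if nothing else is said. The path passes a saddle point 2.1 kcal/mol above the start in electronic energy. The barrier rests on one starting conformer. The forecast of 6.0 kcal/mol for the barrier in electronic energy proved 3.9 kcal/mol too high. I also get a free energy barrier of 2.3 kcal/mol at 298 K and one atmosphere (low modes treated after Grimme). The correction enters the electronic energy only, and the thermal terms are the potential's own. End minus start comes to 0.2 kcal/mol in electronic energy, and the two count as level. In free energy at 298 K, the end minus the start is 1.2 kcal/mol. In one direction, forward or back, the barrier lies near the method's error. Zero-point energy is not part of the electronic energies, while a hydrogen moves in this step.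

Now the moving hydrogen. C4-H4 goes from 1.26 Å in the first minimum to 1.68 Å at the saddle. On C4-H4 at the saddle point the forecaster named 1.50 Å, which is 0.18 Å too short. Pd6-H4 goes from 1.55 Å at the transition state to 1.51 Å in the second minimum. The guess for Pd6-H4 at the transition state, 1.60 Å, ended up 0.05 Å too long. At the transition state the angle C4-H4-Pd6 is 87°, in the second minimum 69°. Then the alkene carbons. Pd6-C4 runs from 2.25 Å in the first minimum to 2.23 Å in the transition structure. Pd6-C3 moves from 2.00 Å through 2.08 Å at the saddle point to 2.22 Å. C3-C4 moves from 1.47 Å through 1.41 Å in the transition structure to 1.37 Å. Last, the diimine. Pd6-N1 passes from 2.07 Å in the first minimum to 2.13 Å in the transition state and to 2.21 Å in the second minimum. At the transition state Pd6-N2 comes to 2.11 Å; it is 2.14 Å in the first minimum and 2.06 Å in the second minimum.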